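Notes on one step, for later use. What the forecaster had in hand: the structures, the bonds that change, the level, the medium and what was asked. What it lacked: every number of the calculation. The step as drawn is `FC(F)C[C:7]#[CH:2].Cl[B:1](Cl)[Cl:5]>>FC(F)C/[C:7](=[CH:2]/[B:1](Cl)Cl)[Cl:5]`. As drawn, from left to right, this step is a haloboration of an alkyne, boron and the halogen adding to one side over four centres. Partner A is `[CH:2]#[C:7]CC(F)F`, which bears C2 and C7, and partner B is `Cl[B:1](Cl)[Cl:5]`, which bears B1 and Cl5.

Reading the labels first. C2 is the terminal alkyne carbon and carries the one hydrogen. C7 is the internal alkyne carbon and carries the chain, a methylene and then the difluoromethyl end. B1 carries three chlorines, and Cl5 is one of them. In the product, C2 bears B1 with its two remaining chlorines, and C7 bears Cl5. C2-B1 forms, C7-Cl5 forms and B1-Cl5 breaks: two bonds form and one breaks.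

From there the forecaster reasoned that the alkyne would act as the nucleophile toward the empty orbital on boron. The forecaster argued that the difluoromethyl group should lower the nucleophilicity of the alkyne and raise the barrier somewhat. It judged that the methylene between that group and C7 would temper the effect. It assumed that partner B would be a strong Lewis acid in contact with the pi system already in the complex. The forecaster reasoned that the climb from that complex should therefore be eased. From these opposing pulls the forecaster inferred a figure for the barrier. For the geometry the forecaster expected C2-B1 to be well along at the transition state because bonding of boron to carbon should run ahead of the shift of the chlorine. It expected B1-Cl5 to stretch only moderately beyond its normal length. The forecaster concluded that the transition state would be central.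

Now the calculation. Unless something else is named, an energy here is a free energy (harmonic, 1 M) at ωB97M-V/def2-TZVP on geometries from B3LYP-D3(BJ)/def2-SVP in the gas phase, and a barrier is counted from the complex of the two partners.

Start with the frontier orbitals. On the orbital ladder stand the HOMO of partner A at -7.8 eV at B3LYP-D3(BJ)/def2-SVP and the LUMO of partner B at -1.5 eV at B3LYP-D3(BJ)/def2-SVP. Crossing over between the partners, the gap from the HOMO of partner A to the LUMO of partner B at B3LYP-D3(BJ)/def2-SVP, 6.3 eV, is smaller than the gap from the HOMO of partner B to the LUMO of partner A at B3LYP-D3(BJ)/def2-SVP, 9.2 eV.

Next comes the cost of bending the two partners into their transition-state shapes, set against what they gain from each other. The 18.5 kcal/mol of electronic energy to distort partner A, the 31.2 kcal/mol of electronic energy to distort partner B and the electronic interaction energy of -39.9 kcal/mol between them add up to the barrier of 9.8 kcal/mol in electronic energy above the separated molecules at B3LYP-D3(BJ)/def2-SVP in the gas phase. Between the two partners, the electronic distortion energy of partner B at B3LYP-D3(BJ)/def2-SVP in the gas phase, 31.2 kcal/mol, is larger than that of partner A, 18.5 kcal/mol.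

Turning to free energy, the calculation arrives at a 21.1 kcal/mol barrier in free energy (harmonic, 1 M) above the complex of the two partners at ωB97M-V/def2-TZVP//B3LYP-D3(BJ)/def2-SVP in the gas phase. The blind forecast of 16.0 kcal/mol for the barrier in free energy (harmonic, 1 M) above the complex of the two partners at ωB97M-V/def2-TZVP//B3LYP-D3(BJ)/def2-SVP in the gas phase came out 5.1 kcal/mol too low. Across the whole step there is also a reaction energy in free energy (harmonic, 1 M) between the minima at the two ends of the path at ωB97M-V/def2-TZVP//B3LYP-D3(BJ)/def2-SVP in the gas phase that comes to -11.3 kcal/mol.

Then the geometry of the saddle point, one bond at a time. For the new carbon-boron bond, the optimised structure has C2-B1 measuring 1.66 Å at the transition state. The forecast of 1.78 Å for C2-B1 came out 0.12 Å too long, which counts as a hit. For scale, the product end of the path has C2-B1 measuring 1.54 Å at the product end of the path.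

On the breaking side, the path opens with B1-Cl5 measuring 1.76 Å at the reactant end of the path and then has B1-Cl5 measuring 1.97 Å at the transition state. The forecast of 2.05 Å for B1-Cl5 came out 0.08 Å too long, which counts as a hit.

For the new carbon-chlorine bond, the transition state has C7-Cl5 measuring 2.47 Å, and the product end of the path has C7-Cl5 measuring 1.75 Å at the product end of the path.

One more convention, for the view atom by atom and bond by bond: the bond orders are of Wiberg's kind, in the IAO basis and the charges are IAO charges, at B3LYP-D3(BJ)/def2-SVP.

Charges go in pairs, each atom beside itself. On the internal carbon, the reactant end of the path has a charge of -0.02 e on C7 at the reactant end of the path, and the transition state has a charge of 0.22 e on C7 at the transition state. On the migrating chlorine, the reactant end of the path has a charge of -0.04 e on Cl5 at the reactant end of the path, and the transition state has a charge of -0.19 e on Cl5 at the transition state. Counted per partner, partner A has given up 0.36 e of charge at the transition state, and partner B has taken up 0.36 e of charge at the transition state.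

Last, how far the bonds have come. The transition state carries a bond order of 0.73 for C2-B1 at the transition state, a bond order of 0.24 for C7-Cl5 and a bond order of 0.76 for B1-Cl5. The link between the two alkyne carbons has a bond order of 2.12 for C2-C7. C2-B1 is further along than B1-Cl5 at the transition state, and at the transition state, C7-Cl5 is less advanced than C2-B1. As shares of the whole change, C2-B1 stands at 68% of its change in bond order at the transition state, C7-Cl5 stands at 23% of its change in bond order, and B1-Cl5 stands at 37% of its change in bond order. The three forming and breaking bonds have made 43% of their change in bond order on average, and the calculation has a synchronicity of 0.70 at the transition state. The blind forecast that the transition state would be central holds: the saddle point is central.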